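`CC(=O)[C:2](C(C)=O)=[S+:6][O-:1].c1coc([C:4]#[CH:8])n1`

One molecule has a central carbon, C2, that carries two acetyl groups and a double bond to S6. S6 bears a formal positive charge and is joined to O1, which bears a formal negative charge. The other molecule ends in a carbon-carbon triple bond between C4 and C8. C4 carries an oxazole ring through the ring carbon that stands between oxygen and nitrogen, and C8 carries one hydrogen. As drawn, the step is `CC(=O)[C:2](C(C)=O)=[S+:6][O-:1].c1coc([C:4]#[CH:8])n1>>CC(=O)[C:2]1(C(C)=O)[S:6][O:1][C:4](c2ncco2)=[CH:8]1`.

As drawn, from left to right, this step is a 1,3-dipolar cycloaddition of a sulfine (a thiocarbonyl oxide) to an alkyne.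

Which bonds change? Two bonds form, C2-C8 and O1-C4. C2-S6 drops to a single bond, and C8-C4, triple on the left, stands double on the right. The product carries a five-membered ring of sulfur, oxygen and three carbons, with both acetyl groups on C2 and the oxazole ring on C4. At the saddle point, the reacting atoms form a ring of five atoms.

What number belongs to that saddle point? From which starting point is the climb counted, and what happens to the number when the method changes or a solvent model surrounds the molecules? Energies are given in electronic energy at ωB97M-V/def2-TZVP//B3LYP-D3(BJ)/def2-SVP in the gas phase and a barrier is counted from the separated molecules, unless something else is named. In the calculation, the step has a 23.5 kcal/mol barrier at ωB97M-V/def2-TZVP//B3LYP-D3(BJ)/def2-SVP in the gas phase, in electronic energy, above the separated molecules.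

Is there a second starting point? The same saddle point has a 30.3 kcal/mol barrier at ωB97M-V/def2-TZVP//B3LYP-D3(BJ)/def2-SVP in the gas phase, in electronic energy, above the complex of the two partners.

How far apart do the two zeros lie? Counted from the complex of the two partners the barrier in electronic energy at B3LYP-D3(BJ)/def2-SVP in the gas phase is 8.5 kcal/mol higher than counted from the separated molecules. The depth of the complex is no sharp number here: in a double-zeta basis close partners borrow each other's basis functions, and that lowers both the complex and the transition state by a few kcal/mol against the separated molecules.

What do other methods make of the same structures? Level after level on the same structures (the saddle point and the minima on both sides, from B3LYP-D3(BJ)/def2-SVP), the barrier in electronic energy above the separated molecules in the gas phase reads 14.0 kcal/mol at B3LYP-D3(BJ)/def2-SVP, 19.2 kcal/mol at B3LYP-D3(BJ)/def2-TZVP, 13.1 kcal/mol at PBE0-D3(BJ)/def2-SVP, 20.3 kcal/mol at ωB97X-D/6-311+G(d,p) and 23.5 kcal/mol at ωB97M-V/def2-TZVP.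

How does each compare with the method that supplied the geometries? For the triple-zeta basis on the same functional, going from B3LYP-D3(BJ)/def2-SVP to B3LYP-D3(BJ)/def2-TZVP//B3LYP-D3(BJ)/def2-SVP, in electronic energy in the gas phase, raises the barrier, counted from the separated molecules, by 5.2 kcal/mol. For the second functional, going from B3LYP-D3(BJ)/def2-SVP to PBE0-D3(BJ)/def2-SVP//B3LYP-D3(BJ)/def2-SVP, in electronic energy in the gas phase, moves the barrier, counted from the separated molecules, by 0.9 kcal/mol: the two values count as about the same. For the range-separated functional, going from B3LYP-D3(BJ)/def2-SVP to ωB97X-D/6-311+G(d,p)//B3LYP-D3(BJ)/def2-SVP, in electronic energy in the gas phase, raises the barrier, counted from the separated molecules, by 6.3 kcal/mol.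

Does a surrounding solvent model move the barrier? Two models stand for each of two solvents. For acetonitrile, going from the gas phase to a conductor-like polarizable continuum model of acetonitrile at B3LYP-D3(BJ)/def2-SVP, in electronic energy, moves the barrier, counted from the separated molecules, by 0.2 kcal/mol: the two values count as about the same. Next, going from the gas phase to the SMD (solvation model based on density) continuum model of acetonitrile at B3LYP-D3(BJ)/def2-SVP, in electronic energy, moves the barrier, counted from the separated molecules, by 0.3 kcal/mol: the two values count as about the same. For toluene, going from the gas phase to a conductor-like polarizable continuum model of toluene at B3LYP-D3(BJ)/def2-SVP, in electronic energy, moves the barrier, counted from the separated molecules, by 0.2 kcal/mol: the two values count as about the same. Likewise, going from the gas phase to the SMD (solvation model based on density) continuum model of toluene at B3LYP-D3(BJ)/def2-SVP, in electronic energy, moves the barrier, counted from the separated molecules, by 0.3 kcal/mol: the two values count as about the same.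

Where does the step lead? The ring closure has a -47.8 kcal/mol reaction energy at ωB97M-V/def2-TZVP//B3LYP-D3(BJ)/def2-SVP in the gas phase, in electronic energy, between the minima at the two ends of the path. The same path has a -53.8 kcal/mol reaction energy at B3LYP-D3(BJ)/def2-SVP in the gas phase, in electronic energy, between the minima at the two ends of the path.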